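In the reactant `C[SiH:2](C)[C:7](c1cccc(Cl)c1)=[O:6]`, the carbonyl carbon C7 is double-bonded to O6 and joined to Si2 on one side and a benzene ring on the other. That ring carries a chlorine atom meta to C7, and Si2 carries two methyl groups and one hydrogen. The product is `C[SiH:2](C)[O:6][C:7]c1cccc(Cl)c1`.

The step drawn here, read from left to right, is a 1,2-shift of silicon from carbon to oxygen in an acylsilane.

What are the two molecules in relation to each other? Each side is one neutral molecule, and the two are isomers: the same atoms, connected in a different way.

Which bonds separate them? Si2-C7 breaks and Si2-O6 forms, in the same step. C7-O6 drops to a single bond.

What does this leave at O6? The carbonyl oxygen of the reactant has become a bridging oxygen with two single bonds, one to C7 and one to Si2. The silyl group stands on oxygen in the product, as a silyl ether link.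

What does it leave at C7? This atom has two bonds in the product, one to O6 and one to the benzene ring. It bears no hydrogen and no formal charge, and as drawn it is a carbene carbon.

Both reaction energies are differences between the reactant and the product, each at its lowest located minimum, product side less reactant side; throughout this class one molecule becomes another; the level is B3LYP-D3(BJ)/def2-SVP in the gas phase, for geometries and harmonic frequencies too; 298.15 K, every species an ideal gas at 1 atm. For this step the calculation gives a reaction energy of 30.8 kcal/mol in electronic energy and of 30.0 kcal/mol in free energy: its correction is -0.8 kcal/mol. -0.1 kcal/mol is the entropy term by itself: with the count of molecules unchanged, translation carries over and rotation nearly so; beside the entropy term stands -0.7 kcal/mol of zero-point energy and thermal enthalpy.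

Taking every class together, over 14,077 computed steps in which one molecule becomes another, none larger than 26 non-hydrogen atoms, the median correction is 0.0 kcal/mol, four in five from -1.7 kcal/mol to +2.8 kcal/mol; so a step of no known class is estimated by its electronic reaction energy unchanged, with 2.8 kcal/mol as the margin. For the 105 steps counted in this class alone the correction has a median of -0.8 kcal/mol and spans -1.5 kcal/mol to -0.1 kcal/mol in four cases of five; the step told here stands inside that range. The finer rule puts the reaction energy in free energy of a further step of the class at its electronic reaction energy less 0.8 kcal/mol, margin 0.7 kcal/mol, as far as that range reaches from the median; the two margins come from how far the corrections scatter; the error of the level itself is in neither.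

Worked on this step, the rule by the count of molecules keeps 30.8 kcal/mol; computed: 30.0 kcal/mol; 0.8 kcal/mol apart, inside the count's margin of 2.8 kcal/mol. With the class's median, 30.8 kcal/mol less 0.8 kcal/mol, the estimate for this step, 30.0 kcal/mol, meets the computed value to the tenth; here the class's rule comes nearer.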